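What can be read off the drawings alone? The first partner, `C=[CH:2][O:8]C`, is a vinyl ether: C2 carries a double bond to a terminal methylene carbon and a single bond to O8, and O8 carries a methyl group. The second partner, `N/[CH:6]=[CH:3]\N`, is an alkene whose two carbons, C6 and C3, each bear an amino group. In the product, `C=[CH:2][C@@H:6](N)[C@@H:3](N)[O:8]C`, the vinyl group sits on C6 and the methoxy group sits on C3. Two bonds form, C2-C6 and O8-C3. One bond breaks, C2-O8. The link C3-C6 drops to a single bond. The reacting atoms C2, C6, C3 and O8 make a ring of four atoms at the transition state.

What would one expect from this, with no number at hand? The forecaster reasoned that C2 keeps its double bond to the terminal carbon and so could not hold an extra bond. It reasoned that O8 would have to leave C2 as C6 arrives, so that these two changes should run in step. The forecaster pictured C3 as a positive centre steadied by its amino group, and it thought the departing oxygen would be caught there afterwards. The path was therefore expected to run in two stages through a single saddle, with the closure of O8 on C3 as the second stage. The forecaster judged methoxide a poor leaving group in the gas phase, and it expected the barrier to suffer from that. With both bond changes at C2 partly done at the saddle, the transition state should be central.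

Before any number can be weighed, its meaning has to be fixed. On the energies: energies are given in electronic energy at B3LYP-D3(BJ)/def2-SVP in the gas phase, unless something else is named, and a barrier is counted from the complex of the two partners. On the bonds, the bond orders are of Wiberg's kind, in the IAO basis and the charges are IAO charges.

Where do the four reacting atoms stand at the reactant end of the path? There, 1% into the stretch of the path in which the bonds change, the electronic energy at B3LYP-D3(BJ)/def2-SVP in the gas phase stands at 19.0 kcal/mol above the complex of the two partners; C2-C6 is 2.54 Å long (bond order 0.06), O8-C3 is 2.58 Å long (0.01), C2-O8 is 1.37 Å long (1.01).

How high is the top? The calculation gives a barrier in electronic energy above the complex of the two partners at B3LYP-D3(BJ)/def2-SVP in the gas phase that comes to 49.5 kcal/mol. A second functional on the same geometry yields a barrier in electronic energy above the complex of the two partners at ωB97M-V/def2-TZVP//B3LYP-D3(BJ)/def2-SVP in the gas phase that comes to 52.5 kcal/mol. As to the height, the blind forecast of 42.0 kcal/mol for the barrier in electronic energy above the complex of the two partners at B3LYP-D3(BJ)/def2-SVP in the gas phase lies 7.5 kcal/mol under the calculated value.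

Where along the path does that top lie? In the computed path the transition state comes at 49% of the stretch of the path in which the bonds change. The blind forecast that the transition state would be central holds: judged by how far the bond changes have come, the transition state is central.

What matters next is the sequence at C2, the atom that takes one partner and gives up another. For the new carbon-carbon link, C2-C6 is half changed at 30% of the stretch of the path in which the bonds change. For the old ether link, C2-O8 is half changed at 52% of that stretch. The sequence at C2: the blind forecast that the two bonds would change together along the path does not hold: along the path C2-O8 lags behind C2-C6.

That leaves the oxygen's new bond to C3, and the thing to know is how it stands relative to the carbon-carbon bond. By the computed bond orders, along the path C2-C6 changes before O8-C3.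

Is there a separate second act on the product side? One look past the saddle, at the lengths around O8, helps: 74% into the stretch of the path in which the bonds change, the electronic energy at B3LYP-D3(BJ)/def2-SVP in the gas phase stands at 33.2 kcal/mol above the complex of the two partners; C2-C6 is 1.53 Å long (bond order 0.98), O8-C3 is 1.88 Å long (0.53), C2-O8 is 2.09 Å long (0.16). Regarding the form of the whole path, the blind forecast that the path would run in two stages does not hold: along the path the bonds change in one stage.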